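Student: When a single saddle point carries several barrier numbers, what does each of them mean?

Tutor: Begin with the ring in which the bonds change, and read it off the reaction as drawn, `CO/[CH:4]=[CH:5]/[CH:1]=[CH:7]/C.O=C1OC[CH:8]=[CH:3]1>>CO[C@@H:4]1[CH:5]=[CH:1][C@H:7](C)[C@H:8]2COC(=O)[C@@H:3]12`. Six reacting atoms form that ring: C4, C5, C1 and C7 of the open chain, with C8 and C3 of the other molecule. As drawn, from left to right, this step is a Diels-Alder reaction. Two new bonds form, C7-C8 and C4-C3. C1-C5 rises to a double bond. C7-C1 drops to a single bond, C5-C4 drops to a single bond, and C8-C3 drops to a single bond. The transition state is exo.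

Now take your question in parts. How high does this saddle point stand? Which of its numbers belongs to which kind of energy? And where does the step end?

To fix our starting convention, energies are given in electronic energy at ωB97M-V/def2-TZVP//B3LYP-D3(BJ)/def2-SVP in the gas phase and a barrier is counted from the separated molecules, unless something else is named. The starting figure for this saddle point is a 19.3 kcal/mol barrier above the separated molecules, in electronic energy at ωB97M-V/def2-TZVP//B3LYP-D3(BJ)/def2-SVP in the gas phase.

Next on the ladder comes a 20.9 kcal/mol barrier above the separated molecules, in electronic energy with zero-point energy at ωB97M-V/def2-TZVP//B3LYP-D3(BJ)/def2-SVP in the gas phase. Put as a shift, going from electronic energy to electronic energy with zero-point energy at B3LYP-D3(BJ)/def2-SVP in the gas phase raises the barrier, counted from the separated molecules, by 1.6 kcal/mol.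

The following rung is a 20.3 kcal/mol barrier above the separated molecules, in enthalpy at ωB97M-V/def2-TZVP//B3LYP-D3(BJ)/def2-SVP in the gas phase. Seen as a shift, going from electronic energy to enthalpy at B3LYP-D3(BJ)/def2-SVP in the gas phase moves the barrier, counted from the separated molecules, by 1.0 kcal/mol: the two values count as about the same.

The free energy of activation is the free energy of the saddle point minus that of the starting molecules, each taken in a stated standard state.

This saddle point has a 34.2 kcal/mol barrier above the separated molecules, in free energy (harmonic, 1 atm) at ωB97M-V/def2-TZVP//B3LYP-D3(BJ)/def2-SVP in the gas phase. Against the bare figure, going from electronic energy to free energy (harmonic, 1 atm) at B3LYP-D3(BJ)/def2-SVP in the gas phase raises the barrier, counted from the separated molecules, by 14.9 kcal/mol.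

The treatment of low modes is the next choice, and it gives a 34.7 kcal/mol barrier above the separated molecules, in free energy (low modes after Grimme, 1 atm) at ωB97M-V/def2-TZVP//B3LYP-D3(BJ)/def2-SVP in the gas phase. Going from electronic energy to free energy (low modes after Grimme, 1 atm) at B3LYP-D3(BJ)/def2-SVP in the gas phase raises the barrier, counted from the separated molecules, by 15.4 kcal/mol.

The standard state is the remaining choice. One option brings a 32.3 kcal/mol barrier above the separated molecules, in free energy (harmonic, 1 M) at ωB97M-V/def2-TZVP//B3LYP-D3(BJ)/def2-SVP in the gas phase. Going from electronic energy to free energy (harmonic, 1 M) at B3LYP-D3(BJ)/def2-SVP in the gas phase raises the barrier, counted from the separated molecules, by 13.0 kcal/mol. Its partner is a 32.8 kcal/mol barrier above the separated molecules, in free energy (low modes after Grimme, 1 M) at ωB97M-V/def2-TZVP//B3LYP-D3(BJ)/def2-SVP in the gas phase. Going from electronic energy to free energy (low modes after Grimme, 1 M) at B3LYP-D3(BJ)/def2-SVP in the gas phase raises the barrier, counted from the separated molecules, by 13.5 kcal/mol.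

Now to where the step leads. The step has a reaction energy that comes to -34.0 kcal/mol between the minima at the two ends of the path, in electronic energy at ωB97M-V/def2-TZVP//B3LYP-D3(BJ)/def2-SVP in the gas phase. Its path also shows a reaction energy that comes to -29.0 kcal/mol between the minima at the two ends of the path, in electronic energy at B3LYP-D3(BJ)/def2-SVP in the gas phase.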